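Take `O=[N+]([O-])c1cccc([C:7]#[N+:2][S-:6])c1.C[C:9]#[C:1]Br>>C[c:9]1[s:6][n:2][c:7](-c2cccc([N+](=O)[O-])c2)[c:1]1Br`. On the left, C7 carries a phenyl ring with a nitro group in the meta position, and a chain runs from C7 through N2 to S6, with a positive formal charge on N2 and a negative one on S6. In the alkyne, C9 carries a methyl group and C1 carries a bromine atom.

The step drawn here, read from left to right, is a 1,3-dipolar cycloaddition of a nitrile sulfide to an alkyne.

Two bonds form: C7-C1 and S6-C9. The aryl-bearing end of the chain thus joins the carbon with the bromine atom, and the sulfur end joins the carbon with the methyl group. In the drawn product, C9, S6, N2, C7 and C1 make up a five-membered ring, with the bromine atom on C1, the methyl group on C9 and the aryl ring on C7.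

The saddle point and the minima on both sides were optimised at B3LYP-D3(BJ)/def2-SVP, and the other two levels here are single points on those structures. How high is the barrier at that level? What do the other two levels give for it, and for the reaction energy?

Barriers are counted from the separated molecules; unless something else is named they are given in electronic energy, in the gas phase, at B3LYP-D3(BJ)/def2-SVP. The step faces an 8.4 kcal/mol barrier in electronic energy above the separated molecules at B3LYP-D3(BJ)/def2-SVP in the gas phase.

What does a change of basis set give? The step then faces a 10.3 kcal/mol barrier in electronic energy above the separated molecules at B3LYP-D3(BJ)/def2-TZVP//B3LYP-D3(BJ)/def2-SVP in the gas phase.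

And a second functional on that basis set? Here the calculation has a 10.4 kcal/mol barrier in electronic energy above the separated molecules at PBE0-D3(BJ)/def2-TZVP//B3LYP-D3(BJ)/def2-SVP in the gas phase.

Now the two ends of the path, with the separated reactants on one side and the ring product on the other. The step carries a reaction energy of -84.0 kcal/mol in electronic energy between the separate, relaxed molecules of the two sides at B3LYP-D3(BJ)/def2-SVP in the gas phase. The same step carries a reaction energy of -82.2 kcal/mol in electronic energy between the separate, relaxed molecules of the two sides at B3LYP-D3(BJ)/def2-TZVP//B3LYP-D3(BJ)/def2-SVP in the gas phase. Next comes a reaction energy of -93.6 kcal/mol in electronic energy between the separate, relaxed molecules of the two sides at PBE0-D3(BJ)/def2-TZVP//B3LYP-D3(BJ)/def2-SVP in the gas phase.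

How large is each difference in the barrier from the geometry's own level? Taking the levels in the same order, going from B3LYP-D3(BJ)/def2-SVP to B3LYP-D3(BJ)/def2-TZVP//B3LYP-D3(BJ)/def2-SVP, in electronic energy in the gas phase, raises the barrier, counted from the separated molecules, by 1.9 kcal/mol. Then, going from B3LYP-D3(BJ)/def2-SVP to PBE0-D3(BJ)/def2-TZVP//B3LYP-D3(BJ)/def2-SVP, in electronic energy in the gas phase, raises the barrier, counted from the separated molecules, by 2.0 kcal/mol.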